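`C[C:10]#[N+:4][CH-:8]/[C:3](C)=[C:1](/c1ccccc1)[CH3:9]`

A: C10 carries a methyl group and is triply bonded to N4, which bears the positive charge. C8, next to N4, bears the negative charge. C3 carries a methyl group, and its double bond runs to C1, which holds the phenyl group and the methyl carbon C9.

B: And the change as drawn?

A: `C[C:10]#[N+:4][CH-:8]/[C:3](C)=[C:1](/c1ccccc1)[CH3:9]>>C/[CH:10]=[N:4]/[CH:8]=[C:3](/C)[C:1](c1ccccc1)=[CH2:9]`

B: What do you call it?

A: The step drawn here, read from left to right, is a [1,6] shift of hydrogen from a methyl group, cis to the dipole on the far carbon of the vinyl group, to the nitrile carbon of a C-vinyl nitrile ylide, giving a 2-azatriene.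

B: So H9-C9 breaks and H9-C10 forms. C9-C1 and C3-C8 each rise to a double bond, C1-C3 drops to a single bond, and N4-C10 drops from a triple to a double bond. How high is the climb from the reactant? How far does that number move with the kind of energy, and how far with the method?

A: We need a convention for all of this: the level is ωB97M-V/def2-TZVP//B3LYP-D3(BJ)/def2-SVP in the gas phase, the energies are given in electronic energy and a barrier is counted from the reactant at its lowest located minimum, unless something else is named. The calculation arrives at a barrier of 13.9 kcal/mol above the reactant at its lowest located minimum, in electronic energy at ωB97M-V/def2-TZVP//B3LYP-D3(BJ)/def2-SVP in the gas phase.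

B: That is the bare electronic energy. What about zero-point energy?

A: With it, the step has a barrier of 11.8 kcal/mol above the reactant at its lowest located minimum, in electronic energy with zero-point energy at ωB97M-V/def2-TZVP//B3LYP-D3(BJ)/def2-SVP in the gas phase.

B: And enthalpy?

A: The enthalpy of activation is the enthalpy difference between the saddle point and the reactant, which is the electronic energy difference corrected for zero-point and thermal energy and the pressure-volume term. For this step the calculation has a barrier of 10.8 kcal/mol above the reactant at its lowest located minimum, in enthalpy at ωB97M-V/def2-TZVP//B3LYP-D3(BJ)/def2-SVP in the gas phase.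

B: And the next kind along?

A: The harmonic treatment gives a barrier of 13.4 kcal/mol above the reactant at its lowest located minimum, in free energy (harmonic, 1 atm) at ωB97M-V/def2-TZVP//B3LYP-D3(BJ)/def2-SVP in the gas phase.

B: And with the low modes treated after Grimme?

A: Then the step shows a barrier of 12.9 kcal/mol above the reactant at its lowest located minimum, in free energy (low modes after Grimme, 1 atm) at ωB97M-V/def2-TZVP//B3LYP-D3(BJ)/def2-SVP in the gas phase.

B: Now change the standard state.

A: The harmonic treatment now gives a barrier of 13.4 kcal/mol above the reactant at its lowest located minimum, in free energy (harmonic, 1 M) at ωB97M-V/def2-TZVP//B3LYP-D3(BJ)/def2-SVP in the gas phase. The Grimme treatment gives a barrier of 12.9 kcal/mol above the reactant at its lowest located minimum, in free energy (low modes after Grimme, 1 M) at ωB97M-V/def2-TZVP//B3LYP-D3(BJ)/def2-SVP in the gas phase.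

B: Keep the geometries and change the level. What comes out?

A: On the geometries optimised at B3LYP-D3(BJ)/def2-SVP, the saddle point's and those of the minima on both sides, the barrier in electronic energy above the reactant at its lowest located minimum in the gas phase comes to 11.3 kcal/mol at B3LYP-D3(BJ)/def2-SVP, 14.4 kcal/mol at M06-2X/6-311+G(d,p), 13.4 kcal/mol at M06-2X/6-31G(d), 12.0 kcal/mol at ωB97X-D/def2-SVP and 13.9 kcal/mol at ωB97M-V/def2-TZVP.

B: And each shift against the level of the geometries?

A: Set against B3LYP-D3(BJ)/def2-SVP, ωB97X-D/def2-SVP//B3LYP-D3(BJ)/def2-SVP moves the barrier, counted from the reactant at its lowest located minimum, by 0.7 kcal/mol: the two values count as about the same; both barriers are in electronic energy in the gas phase. Set against B3LYP-D3(BJ)/def2-SVP, M06-2X/6-31G(d)//B3LYP-D3(BJ)/def2-SVP raises the barrier, counted from the reactant at its lowest located minimum, by 2.1 kcal/mol; both barriers are in electronic energy in the gas phase. Set against B3LYP-D3(BJ)/def2-SVP, M06-2X/6-311+G(d,p)//B3LYP-D3(BJ)/def2-SVP raises the barrier, counted from the reactant at its lowest located minimum, by 3.1 kcal/mol; both barriers are in electronic energy in the gas phase.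

B: Where does the step lead?

A: The step ends in a -26.4 kcal/mol reaction energy between the minima at the two ends of the path, in electronic energy at ωB97M-V/def2-TZVP//B3LYP-D3(BJ)/def2-SVP in the gas phase. It also shows a -20.6 kcal/mol reaction energy between the minima at the two ends of the path, in electronic energy at B3LYP-D3(BJ)/def2-SVP in the gas phase.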